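Start with the groups around the reacting atoms, which you can read straight off the drawing: `c1ccc([C:7]([CH:8]=[C:2]=[O:5])=[O:9])cc1.C[C:6](C(F)(F)F)=[O:10]>>C[C@@:6]1(C(F)(F)F)[O:9][C:7](c2ccccc2)=[CH:8][C:2](=[O:5])[O:10]1`. C7 bears a phenyl group and the carbonyl oxygen O9, and C8 links it to the ketene carbon C2, which carries O5. C6 bears a methyl group, a trifluoromethyl group and the carbonyl oxygen O10.

What has to change? Two bonds form, O9-C6 and C2-O10. C7-C8 rises to a double bond, O9-C7 drops to a single bond, C8-C2 drops to a single bond and C6-O10 drops to a single bond. The product holds a six-membered ring. As drawn, from left to right, this step is a [4+2] cycloaddition of an alpha-oxoketene with a carbonyl compound to a 1,3-dioxin-4-one.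

What would you expect from the structures alone? The forecaster reasoned that C2 would be a very good electrophile toward lone pairs. It reasoned that the trifluoromethyl group would make C6 readier to accept a lone pair from O9. It expected these two features to help the climb to the saddle point. The forecaster concluded that consuming the ketene and forming two carbon-oxygen bonds would release energy.

Now turn to the calculation. Energies are given in electronic energy at ωB97M-V/def2-TZVP//B3LYP-D3(BJ)/def2-SVP in the gas phase, unless something else is named, and a barrier is counted from the separated molecules. How high is the saddle point? The calculation finds a 2.1 kcal/mol barrier in electronic energy above the separated molecules at ωB97M-V/def2-TZVP//B3LYP-D3(BJ)/def2-SVP in the gas phase. The blind forecast of 11.0 kcal/mol for the barrier in electronic energy above the separated molecules at ωB97M-V/def2-TZVP//B3LYP-D3(BJ)/def2-SVP in the gas phase lies 8.9 kcal/mol over the calculated value.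

Does that number stay put when you change the kind of energy? Zero-point energy brings a 3.7 kcal/mol barrier in electronic energy with zero-point energy above the separated molecules at ωB97M-V/def2-TZVP//B3LYP-D3(BJ)/def2-SVP in the gas phase. Next comes a 3.0 kcal/mol barrier in enthalpy above the separated molecules at ωB97M-V/def2-TZVP//B3LYP-D3(BJ)/def2-SVP in the gas phase.

The free energy of activation is the free-energy gap between the saddle point and the starting state, the quantity that enters a rate constant. Its harmonic form gives an 18.3 kcal/mol barrier in free energy (harmonic, 1 atm) above the separated molecules at ωB97M-V/def2-TZVP//B3LYP-D3(BJ)/def2-SVP in the gas phase. Treating the low modes separately gives an 18.6 kcal/mol barrier in free energy (low modes after Grimme, 1 atm) above the separated molecules at ωB97M-V/def2-TZVP//B3LYP-D3(BJ)/def2-SVP in the gas phase. What does the standard state do? Its change gives a 16.5 kcal/mol barrier in free energy (harmonic, 1 M) above the separated molecules at ωB97M-V/def2-TZVP//B3LYP-D3(BJ)/def2-SVP in the gas phase. With the low modes treated as well, you reach a 16.7 kcal/mol barrier in free energy (low modes after Grimme, 1 M) above the separated molecules at ωB97M-V/def2-TZVP//B3LYP-D3(BJ)/def2-SVP in the gas phase.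

Where else can you start the count? The two partners also meet in a complex, the minimum at the reactant end of the path. From there you read an 8.9 kcal/mol barrier in electronic energy above the complex of the two partners at ωB97M-V/def2-TZVP//B3LYP-D3(BJ)/def2-SVP in the gas phase. That same minimum carries a 12.7 kcal/mol barrier in free energy (harmonic, 1 atm) above the complex of the two partners at ωB97M-V/def2-TZVP//B3LYP-D3(BJ)/def2-SVP in the gas phase. How far apart do the two zeros lie? Counted from the complex of the two partners the barrier in electronic energy at B3LYP-D3(BJ)/def2-SVP in the gas phase is 9.6 kcal/mol higher than counted from the separated molecules. One caution: in a basis of this size each partner borrows the other's basis functions once the two are close, which lowers the complex and the transition state by a few kcal/mol against the separated molecules (basis-set superposition).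

And where does the step lead? The calculation shows a reaction energy in electronic energy between the separate, relaxed molecules of the two sides at ωB97M-V/def2-TZVP//B3LYP-D3(BJ)/def2-SVP in the gas phase that comes to -30.8 kcal/mol. The path has a reaction energy in electronic energy between the minima at the two ends of the path at ωB97M-V/def2-TZVP//B3LYP-D3(BJ)/def2-SVP in the gas phase that comes to -24.0 kcal/mol. Next comes a reaction energy in electronic energy between the minima at the two ends of the path at B3LYP-D3(BJ)/def2-SVP in the gas phase that comes to -24.0 kcal/mol. The blind forecast of -19.0 kcal/mol for the reaction energy in electronic energy between the separate, relaxed molecules of the two sides at ωB97M-V/def2-TZVP//B3LYP-D3(BJ)/def2-SVP in the gas phase lies 11.8 kcal/mol over the calculated value.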